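Which bonds have to be made and broken in `C[C:7]1=[C:4](c2ccccc2Cl)[C@H:8]2CC[C@@H:1]1[C:2]2=[O:3]>>C[C:7]1=[CH:1]CC[CH:8]=[C:4]1c1ccccc1Cl.[C-:2]#[O+:3]`? Two bonds break, C8-C2 and C1-C2, and no new bond joins two atoms that were apart.

As drawn, from left to right, this step is a cheletropic loss of carbon monoxide from a cyclic ketone to a diene.

What is the reactant? It is a bicyclic ketone. A six-membered carbon ring runs through C7, C4, C8, two methylene carbons and C1. The carbonyl carbon C2 bridges C1 and C8 and carries its double bond to O3.

What sits at the reacting atoms? C1 and C8 each bear one hydrogen and each is bonded to a methylene carbon of the ring. Both are stereocentres in the ketone. C7 bears a methyl group and C4 bears an ortho-chlorophenyl group, and the double bond of the ring joins these two atoms.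

What becomes of the ring bonds? C8-C4 rises to a double bond, C7-C1 rises to a double bond, and C4-C7 drops to a single bond. The diene unit runs C1, C7, C4, C8 in that order, and neither C1 nor C8 is a stereocentre in the product.

What becomes of the carbonyl group? C2 and O3 end as a separate molecule. C2-O3, double in the ketone, is drawn triple in carbon monoxide, with a formal negative charge on C2 and a formal positive charge on O3.

As its zero a barrier has the reactant at its lowest located minimum; nothing was optimised in a solvent model: the gas-phase geometries are kept, and the energy in such a model is computed on them as they are; every barrier here is an electronic energy at B3LYP-D3(BJ)/def2-SVP. The barrier of this step is 36.0 kcal/mol in the gas phase, 37.0 kcal/mol in a conductor-like polarizable continuum model of toluene, a shift of +1.0 kcal/mol with the change of medium. In the class as counted, 453 steps, the median of the shifts is +1.1 kcal/mol, and +0.6 kcal/mol to +1.4 kcal/mol is the span of eight in ten; this step belongs to those counted and lies within that span. When a further step of the class is taken up, to get the barrier in the conductor-like model of toluene, add 1.1 kcal/mol to the one in the gas phase; the margin that goes with the estimate is 0.5 kcal/mol, the farthest that the span runs from its median; such a margin leaves the continuum model's own error aside. With this step's own numbers the rule reads 36.0 kcal/mol plus 1.1 kcal/mol, or 37.1 kcal/mol; the calculation in the conductor-like model of toluene gives 37.0 kcal/mol; the two lie 0.1 kcal/mol apart, inside the margin; with nothing added the gap would be 1.0 kcal/mol.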